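How does this caged compound lose dinitrogen, and how high is the climb on the way?

Start with the drawing, because it tells you where to look. Take the labelled reactant, `CN(C)[C@@H]1C[C@H:7]2[N:4]=[N:9][C@:5]1(C)[N:1]=[N:2]2`. C5 carries a methyl group, and its ring neighbour carries the dimethylamino group. C7 carries a hydrogen atom, and its ring neighbour is a methylene group. Three two-atom bridges join C5 to C7: N1 and N2 form one, N4 and N9 form another, and the third is the pair of carbons bearing the amine and the methylene hydrogens. Both nitrogen bridges are drawn with a nitrogen-nitrogen double bond.

Now set that beside the products, `C[C:5]1=[N:9][N:4]=[CH:7]C[C@H]1N(C)C` and `[N:2]#[N:1]`. C5-N1 breaks and N2-C7 breaks, so N1 and N2 leave as dinitrogen. C5-N9 rises to a double bond, C7-N4 rises to a double bond, N1-N2 rises to a triple bond, and N4-N9 drops to a single bond. What remains is a six-membered ring carrying the methyl and dimethylamino groups.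

Before any numbers, here is what a forecaster expected from the structures alone. The forecaster reasoned that a cage turning into a conjugated ring plus dinitrogen should release a great deal of energy. It reasoned that this release should be felt at the transition state, which should therefore lie early. The forecaster thought that the fully substituted C5 would bear developing radical or cationic character better than C7 would. The forecaster concluded that C5-N1 should lengthen ahead of N2-C7. Both events were expected to merge into a single transition state with no intermediate, so the path should run in one stage. The forecaster argued that the conjugated product should ease a normally demanding loss of nitrogen. It assumed that the quaternary C5 would lower the cost further.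

Let us now walk along the path from the reactant end to the product end, with the two breaking bonds in view. What follows is electronic energy at B3LYP-D3(BJ)/def2-SVP in the gas phase wherever nothing else is named, with each barrier counted from the minimum at the reactant end of the path. Bond orders are Wiberg bond orders in the IAO basis.

Begin on the climb, where the lengths and orders of the two carbon-nitrogen bonds are the things to read. 24% into the stretch of the path in which the bonds change, the electronic energy at B3LYP-D3(BJ)/def2-SVP in the gas phase stands at 10.0 kcal/mol above the minimum at the reactant end of the path; C5-N1 is 1.76 Å long (bond order 0.65), N2-C7 is 1.73 Å long (0.68).

Where does the top of the climb lie? The transition state lies at 32% of the stretch of the path in which the bonds change. The blind forecast that the transition state would be early does not hold: judged by how far the bond changes have come, the transition state is central.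

How high is that top? The calculation finds a barrier in electronic energy above the minimum at the reactant end of the path at B3LYP-D3(BJ)/def2-SVP in the gas phase that comes to 11.1 kcal/mol. Beside it stands a barrier in electronic energy above the minimum at the reactant end of the path at ωB97M-V/def2-TZVP//B3LYP-D3(BJ)/def2-SVP in the gas phase that comes to 13.9 kcal/mol. The blind forecast of 27.0 kcal/mol for the barrier in electronic energy above the minimum at the reactant end of the path at B3LYP-D3(BJ)/def2-SVP in the gas phase lies 15.9 kcal/mol over the calculated value.

Now the sequence of the two cleavages. The blind forecast that C5-N1 would change before N2-C7 along the path does not hold: along the path C5-N1 and N2-C7 change together. At the saddle point itself, C5-N1 and N2-C7 are about equally far along at the transition state. C5-N1 is half changed at 35% of the stretch of the path in which the bonds change, and N2-C7 is half changed at 36% of that stretch.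

Keep your eye on the same two bonds on the product side of the saddle point. 74% into the stretch of the path in which the bonds change, the electronic energy at B3LYP-D3(BJ)/def2-SVP in the gas phase stands at 7.4 kcal/mol below the minimum at the reactant end of the path; C5-N1 is 2.24 Å long (bond order 0.12), N2-C7 is 2.24 Å long (0.12).

And the shape of the whole journey? The blind forecast that the path would run in one stage holds: the path runs in one stage.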